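`C[C:8]1=[C:9](C=O)[CH2:2][N:1]=[N:6][CH2:7]1>>C[C:8]([C:9](C=O)=[CH2:2])=[CH2:7].[N:1]#[N:6]`

`C[C:8]1=[C:9](F)[CH2:2][N:1]=[N:6][CH2:7]1>>C[C:8]([C:9](F)=[CH2:2])=[CH2:7].[N:1]#[N:6]`

Each of the two reactions drawn here, read from left to right, is a retro-Diels-Alder loss of dinitrogen from a 3,6-dihydropyridazine to a diene.

The single change between the two structures is the group on C9: the formyl member carries a formyl group there, the fluoro member a fluorine atom. In both members the six-membered ring runs through C2, N1, N6, C7, C8 and C9, with a double bond between N1 and N6, a second double bond between C8 and C9, and a methyl group on C8. Both reactions break two bonds, C2-N1 and C7-N6. C2-C9 rises to a double bond, C8-C7 rises to a double bond, and C9-C8 drops to a single bond. N6-N1 becomes the triple bond of dinitrogen. The changed group sits on C9, next to C2, one of the two carbons that part from nitrogen. The products are dinitrogen and an open-chain diene with methylene ends at C2 and C7, still bearing the methyl group on C8 and the changed group on C9.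

At 1.0 kcal/mol or less a gap counts as too close to call; either member's barrier starts from the reactant at its lowest located minimum; no structure is optimised anew in the solvent model: the geometries are the gas-phase ones; the barriers are given in electronic energy, all of them at B3LYP-D3(BJ)/def2-SVP.

The formyl member's barrier stands at 10.9 kcal/mol and the fluoro member's at 10.7 kcal/mol in the gas phase, a gap of 0.2 kcal/mol: too close to call.

In a conductor-like polarizable continuum model of acetonitrile the barrier is 13.8 kcal/mol for the formyl member and 12.5 kcal/mol for the fluoro member; between the two lies a gap of 1.3 kcal/mol, the fluoro member being the lower.

Going from the gas phase to the conductor-like model of acetonitrile, the barrier of the formyl member moves by +2.9 kcal/mol, that of the fluoro member by +1.8 kcal/mol; with its sign, as the fluoro member's barrier less the formyl member's, the gap reads -0.2 kcal/mol and then -1.3 kcal/mol: a move of 1.1 kcal/mol.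

Across 315 counted pairs of 253 reactions in this class, the median size of a barrier's move is 1.9 kcal/mol, that of a gap's move 0.4 kcal/mol; 0.8 kcal/mol or less is the move of eight gaps in ten; taken over the 144 pairs whose gap is called in the gas phase: the same order in the conductor-like model of acetonitrile in 124, the other order in 1, too close to call in 19; the class's count takes in this pair too.

Where a further pair of the class comes in, what the gap is in the gas phase serves as the estimate in the conductor-like model of acetonitrile, and eight of ten stay within 0.8 kcal/mol of that; a barrier by itself moves by 1.9 kcal/mol in the median, at least twice as far as a gap (0.4 kcal/mol); none of these numbers says how accurate the continuum model is.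

This pair's own move of the gap, 1.1 kcal/mol, lies beyond the 0.8 kcal/mol that covers eight cases of ten; and an order that cannot be called in the gas phase is called in the conductor-like model of acetonitrile: the lower barrier is the fluoro member's.

How often such an estimate holds was counted on some computed cases of the class; for further cases it may hold less often.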